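Read the drawing first: `c1ccc(/[N:1]=[CH:8]/[C:9]2=[C:5]([CH3:3])CCC2)cc1>>c1ccc([NH:1]/[CH:8]=[C:9]2/CCC[C:5]2=[CH2:3])cc1`. N1 carries a phenyl ring and is drawn double to C8. C8 bears one hydrogen and is joined to the ring carbon C9. C9 is drawn double to C5, the next ring carbon. C5 carries the methyl carbon C3, and H3 is one of the hydrogens of that methyl group. On the right of the arrow, the former H3 sits on N1, C3 is a methylene end on C5, and C9 is drawn double to C8. So H3-N1 forms and H3-C3 breaks. C3-C5 rises to a double bond, C9-C8 rises to a double bond, C5-C9 drops to a single bond and C8-N1 drops to a single bond.

The step drawn here, read from left to right, is a [1,5] sigmatropic shift of hydrogen from a methyl group, cis to the imine carbon and facing the lone pair of nitrogen, to the nitrogen of a 1-azadiene, giving a dienamine.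

From these structures one would expect a thermally allowed shift to run as a single concerted event. The forecaster reasoned that no intermediate or second stage would be needed. The forecaster expected the hydrogen to be shared between carbon and nitrogen at the saddle point. It assumed that the breaking and the forming would be essentially synchronous. The forecaster mistook the methyl carbon, which is in fact allylic, for an unactivated one, and so judged that it would make the transfer cost a good deal. It thought that the imine nitrogen would lower that cost only moderately. The forecaster expected the product to be not markedly more stable than the imine, so the saddle point should sit near the middle of the path.

Conventions first: unless something else is named, an energy here is an electronic energy at B3LYP-D3(BJ)/def2-SVP in the gas phase and a barrier is counted from the minimum at the reactant end of the path. For the bonds, bond orders are Wiberg bond orders in the IAO basis and charges are IAO charges.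

Now along the path. Watch H3 between C3 and N1: 25% into the stretch of the path in which the bonds change, the electronic energy at B3LYP-D3(BJ)/def2-SVP in the gas phase stands at 19.8 kcal/mol above the minimum at the reactant end of the path; H3-N1 is 1.58 Å long (bond order 0.19), H3-C3 is 1.19 Å long (0.72).

Where does the transition state lie? The transition state comes at 40% of the stretch of the path in which the bonds change. The blind forecast that the transition state would be central holds: the two forming and breaking bonds have made 51% of their change in bond order at the transition state, on average: by that measure (under 40% early, over 60% late) it is central; where it lies on the way, in per cent of the stretch, is another measure.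

How high is the climb? It comes out as a 30.5 kcal/mol barrier at ωB97M-V/def2-TZVP//B3LYP-D3(BJ)/def2-SVP in the gas phase, in electronic energy, above the minimum at the reactant end of the path. Beside it stands a 26.6 kcal/mol barrier at B3LYP-D3(BJ)/def2-SVP in the gas phase, in electronic energy, above the minimum at the reactant end of the path. The blind forecast of 32.0 kcal/mol for the barrier in electronic energy above the minimum at the reactant end of the path at B3LYP-D3(BJ)/def2-SVP in the gas phase proved 5.4 kcal/mol too high.

Do H3-C3 and H3-N1 change together or one after the other? At the transition state, H3-C3 and H3-N1 are about equally far along. H3-N1 reaches half of its change at 40% of the stretch of the path in which the bonds change, and H3-C3 reaches half of its change at 38% of that stretch. The blind forecast that the two bonds would change together along the path is left without a verdict here.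

Concerning the profile of the path, the forecast that the path would run in one stage holds: the path runs in one stage.

Then H3-N1 and H3-C3 again: 98% into the stretch of the path in which the bonds change, the electronic energy at B3LYP-D3(BJ)/def2-SVP in the gas phase stands at 9.2 kcal/mol above the minimum at the reactant end of the path; H3-N1 is 1.02 Å long (bond order 0.83), H3-C3 is 1.96 Å long (0.05).

The point at 98% of that stretch is not the path's end: its energy stands 6.6 kcal/mol above the minimum at the product end of the path. The calculation gives a reaction energy of 2.6 kcal/mol at B3LYP-D3(BJ)/def2-SVP in the gas phase, in electronic energy, between the minima at the two ends of the path.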